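`Cl[C:1]#[N+:4][O-:2].O=S(=O)(c1ccc(Cl)cc1)[C:6]#[N:7]`

A chlorine sits on C1 of `Cl[C:1]#[N+:4][O-:2]`, and C1 is bound to N4, which carries O2. In `O=S(=O)(c1ccc(Cl)cc1)[C:6]#[N:7]` a sulfonyl group stands on C6, a chlorophenyl ring sits on the sulfur, and C6 is triple-bonded to N7. I draw the product as `O=S(=O)(c1ccc(Cl)cc1)[c:6]1[o:2][n:4][c:1](Cl)[n:7]1`. Both ends of the step are now in sight. The step drawn here, read from left to right, is a 1,3-dipolar cycloaddition of a nitrile oxide to a cyano group. Two bonds must form, C1-N7 and O2-C6. I count the drawn product ring: five atoms, with chlorine on one carbon and the sulfonyl group on the other. At the saddle point the reacting atoms form a ring of five atoms.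

The saddle point and the minima on both sides were optimised at B3LYP-D3(BJ)/def2-SVP. Every other level here is a single point on those structures. I have three questions. How high is the barrier at the level of the optimisation? How far does that number differ at each other level? What does each level say about the reaction energy?

Energies are given in electronic energy at B3LYP-D3(BJ)/def2-SVP in the gas phase and a barrier is counted from the separated molecules, unless something else is named. The calculation has a barrier of 3.3 kcal/mol at B3LYP-D3(BJ)/def2-SVP in the gas phase, in electronic energy, above the separated molecules. Across the step I get a -65.3 kcal/mol reaction energy at B3LYP-D3(BJ)/def2-SVP in the gas phase, in electronic energy, between the separate, relaxed molecules of the two sides.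

Two other levels share the basis set of the optimisation, so I take them now. I begin with PBE0-D3(BJ)/def2-SVP. There the step has a barrier of 3.9 kcal/mol at PBE0-D3(BJ)/def2-SVP//B3LYP-D3(BJ)/def2-SVP in the gas phase, in electronic energy, above the separated molecules. From B3LYP-D3(BJ)/def2-SVP to PBE0-D3(BJ)/def2-SVP//B3LYP-D3(BJ)/def2-SVP the barrier, counted from the separated molecules, moves by 0.6 kcal/mol: the two values count as about the same; both barriers are in electronic energy in the gas phase. For the whole step I note a -73.3 kcal/mol reaction energy at PBE0-D3(BJ)/def2-SVP//B3LYP-D3(BJ)/def2-SVP in the gas phase, in electronic energy, between the separate, relaxed molecules of the two sides.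

I move on to ωB97X-D/def2-SVP. Here I write down a barrier of 7.8 kcal/mol at ωB97X-D/def2-SVP//B3LYP-D3(BJ)/def2-SVP in the gas phase, in electronic energy, above the separated molecules. From B3LYP-D3(BJ)/def2-SVP to ωB97X-D/def2-SVP//B3LYP-D3(BJ)/def2-SVP the barrier, counted from the separated molecules, rises by 4.5 kcal/mol; both barriers are in electronic energy in the gas phase. The step as a whole comes out with a -71.4 kcal/mol reaction energy at ωB97X-D/def2-SVP//B3LYP-D3(BJ)/def2-SVP in the gas phase, in electronic energy, between the separate, relaxed molecules of the two sides.

Three levels remain, all with the other basis set. I take M06-2X/6-31G(d) now. The calculation yields a barrier of 6.8 kcal/mol at M06-2X/6-31G(d)//B3LYP-D3(BJ)/def2-SVP in the gas phase, in electronic energy, above the separated molecules. From B3LYP-D3(BJ)/def2-SVP to M06-2X/6-31G(d)//B3LYP-D3(BJ)/def2-SVP the barrier, counted from the separated molecules, rises by 3.5 kcal/mol; both barriers are in electronic energy in the gas phase. Its figure for the step is a -74.3 kcal/mol reaction energy at M06-2X/6-31G(d)//B3LYP-D3(BJ)/def2-SVP in the gas phase, in electronic energy, between the separate, relaxed molecules of the two sides.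

Then B3LYP/6-31G(d). I record a barrier of 7.5 kcal/mol at B3LYP/6-31G(d)//B3LYP-D3(BJ)/def2-SVP in the gas phase, in electronic energy, above the separated molecules. From B3LYP-D3(BJ)/def2-SVP to B3LYP/6-31G(d)//B3LYP-D3(BJ)/def2-SVP the barrier, counted from the separated molecules, rises by 4.2 kcal/mol; both barriers are in electronic energy in the gas phase. For the step I have a -64.9 kcal/mol reaction energy at B3LYP/6-31G(d)//B3LYP-D3(BJ)/def2-SVP in the gas phase, in electronic energy, between the separate, relaxed molecules of the two sides.

One level is left, B3LYP-D3(BJ)/6-31G(d). From B3LYP-D3(BJ)/def2-SVP to B3LYP-D3(BJ)/6-31G(d)//B3LYP-D3(BJ)/def2-SVP the barrier, counted from the separated molecules, falls by 1.5 kcal/mol; both barriers are in electronic energy in the gas phase. Its figure for the step is a -69.6 kcal/mol reaction energy at B3LYP-D3(BJ)/6-31G(d)//B3LYP-D3(BJ)/def2-SVP in the gas phase, in electronic energy, between the separate, relaxed molecules of the two sides. Where does the climb start from here? I write down both zeros: a barrier of 1.8 kcal/mol at B3LYP-D3(BJ)/6-31G(d)//B3LYP-D3(BJ)/def2-SVP in the gas phase, in electronic energy, above the separated molecules, and a barrier of 8.8 kcal/mol at B3LYP-D3(BJ)/6-31G(d)//B3LYP-D3(BJ)/def2-SVP in the gas phase, in electronic energy, above the complex of the two partners. The depth of the complex is no sharp number here: in a double-zeta basis close partners borrow each other's basis functions, and that lowers both the complex and the transition state by a few kcal/mol against the separated molecules.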